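Start with the bonds, and with the drawing that carries them: `[CuH:5]<-1<-2(<-[P](CC[P:4]1(C(C)C)C(C)C)(C(C)C)C(C)C)<-[CH:2](CS/C=C(/C)n1c(onc1C(=O)c1ccc(Cl)cc1)=O)=[CH2:3]2>>[Cu:5]<-1([C@@H:2]([CH3:3])CS/C=C(\n2c(C(c3ccc(Cl)cc3)=O)noc2=O)C)<-[P:4](C(C)C)(CC[P]1(C(C)C)C(C)C)C(C)C`. As the drawing has it, C3-H5 forms, and Cu5-H5 and Cu5-C3 break. The step is the shift of a hydride from copper to the end carbon of a bound alkene. What sits on the metal? Cu5 carries H5 and holds the alkene C2-C3 side-on. The ligands on Cu5 at the start include bis(diisopropylphosphino)ethane, and its phosphorus atoms, P4 and its partner, form a five-membered ring with Cu5, with isopropyl groups on both. C2 bears a sulfur-linked side chain that ends in a nitrogen-containing ring with a chlorobenzoyl group. Which atoms move? H5 travels from Cu5 to C3, and the end drawing shows Cu5 bonded to C2, with C3 now a methyl group. The source of energies and structures is OrbMol v2, which is a neural network potential; OrbMol v2 approximates ωB97M-V/def2-TZVPD, and a small network taught at that level on similar steps corrected geometries and energies alike. Now you ask what the drawing leaves open. Which carbon takes the hydrogen? The direction of addition was set by the drawing and not chosen by the calculation, and the direction with Cu5 on C3 is not covered here. Could another part of the molecule have reacted instead? No other reactive group of the molecule was tried. Which spin state applies? All three points were calculated as singlets. Now follow the shape through the three points. What does H5 do on its way? In the reactant form Cu5-H5 is 1.59 Å, at the saddle point 1.60 Å. C3-H5 goes from 1.69 Å at the saddle to 1.09 Å in the product form. And what of C3 and the metal? In the reactant form Cu5-C3 is 2.15 Å, at the saddle point 2.08 Å, in the product form 2.94 Å. What happens to the alkene? At the saddle point C2-C3 is 1.42 Å; it is 1.36 Å in the reactant form and 1.53 Å in the product form. What holds the metal at the end? In the product form Cu5-C2 stands at 2.00 Å. Cu5-P4 is 2.28 Å at the saddle point and 2.30 Å in the product form. And the energies? The measure is gas-phase electronic energy, from the starting form. You climb a 7.8 kcal/mol barrier to reach the transition state. The path started from one starting conformer. The end lies 16.8 kcal/mol below the start. Zero-point energy is missing from the electronic energies, and a hydrogen moves in this step.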